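`O=[S:5]1(=O)[CH2:4][CH:9]=[CH:2][C@@H:7]1c1ccco1`

Two bonds have to break: C4-S5 and C7-S5. C4-C9 rises to a double bond. C2-C7 rises to a double bond. C9-C2 drops to a single bond. No bond forms between atoms that were apart. The carbon chain stays as it is: C4, C9, C2, C7.

I draw the reactant, `O=[S:5]1(=O)[CH2:4][CH:9]=[CH:2][C@@H:7]1c1ccco1`. Its ring has five atoms: S5, C4, C9, C2 and C7. S5 carries two oxygens. C7 carries the furan ring. Out come sulfur dioxide, `O=S=O`, and the diene `[CH2:4]=[CH:9]/[CH:2]=[CH:7]/c1ccco1`, with the furan ring still on C7. Sulfur leaves, and the four carbons remain as an open chain.

Now the calculation. The saddle point and the minima on both sides were optimised at B3LYP-D3(BJ)/def2-SVP in the gas phase. Every other level is a single point on those geometries. That leaves me four questions. How high is the barrier at the geometry's own level? What does each other level give on the same geometries? What reaction energy goes with each level? How far does each barrier stand from the geometry's own number? I take them in that order.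

Unless something else is named, an energy here is an electronic energy at B3LYP-D3(BJ)/def2-SVP in the gas phase, and a barrier is counted from the reactant at its lowest located minimum. For this step the calculation finds a 12.2 kcal/mol barrier in electronic energy above the reactant at its lowest located minimum at B3LYP-D3(BJ)/def2-SVP in the gas phase. That is my reference. Now the single points, one at a time. The first carries a 12.9 kcal/mol barrier in electronic energy above the reactant at its lowest located minimum at B3LYP/6-31G(d)//B3LYP-D3(BJ)/def2-SVP in the gas phase. The second comes out as a 14.2 kcal/mol barrier in electronic energy above the reactant at its lowest located minimum at B3LYP-D3(BJ)/6-31G(d)//B3LYP-D3(BJ)/def2-SVP in the gas phase. I write the third down as a 20.9 kcal/mol barrier in electronic energy above the reactant at its lowest located minimum at M06-2X/6-311+G(d,p)//B3LYP-D3(BJ)/def2-SVP in the gas phase. The fourth gives a 21.3 kcal/mol barrier in electronic energy above the reactant at its lowest located minimum at ωB97X-D/def2-SVP//B3LYP-D3(BJ)/def2-SVP in the gas phase. The list closes with a 26.4 kcal/mol barrier in electronic energy above the reactant at its lowest located minimum at ωB97M-V/def2-TZVP//B3LYP-D3(BJ)/def2-SVP in the gas phase.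

Now the two sides of the reaction, with sulfur dioxide and the diene apart. I begin with the geometry's own level, which has a reaction energy in electronic energy between the separate, relaxed molecules of the two sides at B3LYP-D3(BJ)/def2-SVP in the gas phase that comes to -0.5 kcal/mol. Next I note a reaction energy in electronic energy between the separate, relaxed molecules of the two sides at B3LYP/6-31G(d)//B3LYP-D3(BJ)/def2-SVP in the gas phase that comes to -5.4 kcal/mol. Beside it stands a reaction energy in electronic energy between the separate, relaxed molecules of the two sides at B3LYP-D3(BJ)/6-31G(d)//B3LYP-D3(BJ)/def2-SVP in the gas phase that comes to 3.2 kcal/mol. The list goes on with a reaction energy in electronic energy between the separate, relaxed molecules of the two sides at M06-2X/6-311+G(d,p)//B3LYP-D3(BJ)/def2-SVP in the gas phase that comes to 6.4 kcal/mol. Then comes a reaction energy in electronic energy between the separate, relaxed molecules of the two sides at ωB97X-D/def2-SVP//B3LYP-D3(BJ)/def2-SVP in the gas phase that comes to 4.8 kcal/mol. It closes with a reaction energy in electronic energy between the separate, relaxed molecules of the two sides at ωB97M-V/def2-TZVP//B3LYP-D3(BJ)/def2-SVP in the gas phase that comes to 10.2 kcal/mol.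

That leaves the last question, the distance of each barrier from my reference. I keep the same order. To begin, in electronic energy in the gas phase, the change from B3LYP-D3(BJ)/def2-SVP to B3LYP/6-31G(d)//B3LYP-D3(BJ)/def2-SVP moves the barrier, counted from the reactant at its lowest located minimum, by 0.7 kcal/mol, which counts as about the same. For the second single point, in electronic energy in the gas phase, the change from B3LYP-D3(BJ)/def2-SVP to B3LYP-D3(BJ)/6-31G(d)//B3LYP-D3(BJ)/def2-SVP raises the barrier, counted from the reactant at its lowest located minimum, by 2.0 kcal/mol. For the third, in electronic energy in the gas phase, the change from B3LYP-D3(BJ)/def2-SVP to M06-2X/6-311+G(d,p)//B3LYP-D3(BJ)/def2-SVP raises the barrier, counted from the reactant at its lowest located minimum, by 8.7 kcal/mol. For the fourth, in electronic energy in the gas phase, the change from B3LYP-D3(BJ)/def2-SVP to ωB97X-D/def2-SVP//B3LYP-D3(BJ)/def2-SVP raises the barrier, counted from the reactant at its lowest located minimum, by 9.1 kcal/mol. And to close the list, in electronic energy in the gas phase, the change from B3LYP-D3(BJ)/def2-SVP to ωB97M-V/def2-TZVP//B3LYP-D3(BJ)/def2-SVP raises the barrier, counted from the reactant at its lowest located minimum, by 14.2 kcal/mol.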